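In `CC[C@@:5]1([C:4]#[N:9])CO1` the carbon C5 carries an ethyl group and a cyano group, and its other two bonds lie in a ring. The ring is an epoxide of three members: two carbons and one oxygen. C5 is one of those carbons, bonded to the ring oxygen and to the ring's methylene carbon. With these four different neighbours, C5 is drawn as a stereocentre. In the cyano group, C4 is bonded to C5 and joined to N9 by a triple bond, and N9 has no other neighbour. The step as drawn is `CC[C@@:5]1([C:4]#[N:9])CO1>>CC[C@@:5]1([N+:9]#[C-:4])CO1`. A class here gathers steps in which the same bonds change; in this step a carbon-nitrogen bond forms and a carbon-carbon bond breaks; its fellow members are steps that start from one molecule, from two public data sets, recomputed here. Of a structure only the changing bonds, and which of them have an atom in common, decide on membership; 10 non-hydrogen atoms is the largest member's size. One molecule is the reactant and one molecule is the product, and the reactant carries no formal charges. C5-C4 breaks and C5-N9 forms. Both changing bonds have C5 in common, and their other ends, C4 and N9, are the two atoms of the cyano group. The product `[C-:4]#[N+:9][C@:5]1(CC)CO1` is an isocyanide: the new bond ties N9 to C5, N9 bears a formal positive charge, and C4, now bonded to N9 alone, bears a formal negative charge. Counted from the minimum at the reactant end of the path: electronic energies, gas phase, geometries from B3LYP-D3(BJ)/def2-SVP throughout. 59.5 kcal/mol at B3LYP/def2-SVP, 58.9 kcal/mol at B3LYP-D3(BJ)/def2-SVP: this step's barrier moves by -0.6 kcal/mol between the two. Among the 297 steps of its class computed alike the median move is -0.3 kcal/mol; between -1.0 kcal/mol and +0.4 kcal/mol lie eight of ten: this step lies inside that span. In the median the class hardly moves, by -0.3 kcal/mol: what matters is the allowance; take the barrier at B3LYP/def2-SVP of a next step computed alike and add the median of its class; the barrier at B3LYP-D3(BJ)/def2-SVP should lie within 0.7 kcal/mol of that: of the steps counted, eight of ten or more bear that out. With nothing added this step's barriers at B3LYP/def2-SVP and at B3LYP-D3(BJ)/def2-SVP lie 0.6 kcal/mol apart; the class's median added gives a sum of 59.2 kcal/mol, 0.3 kcal/mol away: within the allowance. This step is one of the 297 steps counted.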